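In `CC/[N:7]=[C:8](\C(C)C)[N:9](C)[C:5](C)=O` the carbonyl carbon C5, which carries a methyl group and a double-bonded oxygen, is bonded to N9, and N9 also carries a methyl group. N9 is attached to C8, which bears an isopropyl group and a double bond to N7, and N7 carries an ethyl group. The step as drawn is `CC/[N:7]=[C:8](\C(C)C)[N:9](C)[C:5](C)=O>>CC[N:7](/[C:8](C(C)C)=[N:9]/C)[C:5](C)=O`. The step drawn here, read from left to right, is a 1,3-shift of an acyl group between the two nitrogens of an amidine.

Read across the arrow, C5-N7 forms and C5-N9 breaks. N9-C8 rises to a double bond and C8-N7 drops to a single bond, each as the drawn structures show. So the acetyl group stands on the nitrogen with the ethyl group on the right-hand side, and the isopropyl group stays on C8.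

The saddle point between these two structures and the minima on both sides were optimised at B3LYP-D3(BJ)/def2-SVP in the gas phase. On those geometries, M06-2X/6-311+G(d,p) and PBE0-D3(BJ)/def2-SVP enter as single points. Two matters stay open. What does going from the geometry's own level to each of the two others do to the barrier of this step? And how high is that barrier at each of the three levels?

Throughout, barriers are counted from the reactant at its lowest located minimum; unless something else is named they are given in electronic energy, in the gas phase, at B3LYP-D3(BJ)/def2-SVP. Taking the two single-point levels in turn, set against B3LYP-D3(BJ)/def2-SVP, M06-2X/6-311+G(d,p)//B3LYP-D3(BJ)/def2-SVP raises the barrier, counted from the reactant at its lowest located minimum, by 2.6 kcal/mol, both in electronic energy in the gas phase. For the second of them, set against B3LYP-D3(BJ)/def2-SVP, PBE0-D3(BJ)/def2-SVP//B3LYP-D3(BJ)/def2-SVP lowers the barrier, counted from the reactant at its lowest located minimum, by 2.3 kcal/mol, both in electronic energy in the gas phase. With the shifts told, the heights themselves remain. For this saddle point, the barrier in electronic energy above the reactant at its lowest located minimum in the gas phase, always with the saddle point and the minima on both sides as optimised at B3LYP-D3(BJ)/def2-SVP, comes to 28.5 kcal/mol at B3LYP-D3(BJ)/def2-SVP, 31.1 kcal/mol at M06-2X/6-311+G(d,p) and 26.2 kcal/mol at PBE0-D3(BJ)/def2-SVP.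

The two sides of the arrow differ in which nitrogen holds the acetyl group: on the left the one with the methyl group, on the right the one with the ethyl group. How far apart in energy do the two sides lie? The calculation assigns the step a -0.5 kcal/mol reaction energy in electronic energy between the separate, relaxed molecules of the two sides at B3LYP-D3(BJ)/def2-SVP in the gas phase. Next comes a 0.0 kcal/mol reaction energy in electronic energy between the separate, relaxed molecules of the two sides at M06-2X/6-311+G(d,p)//B3LYP-D3(BJ)/def2-SVP in the gas phase. The third entry for this step is a -0.4 kcal/mol reaction energy in electronic energy between the separate, relaxed molecules of the two sides at PBE0-D3(BJ)/def2-SVP//B3LYP-D3(BJ)/def2-SVP in the gas phase.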